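The question is what the exchange of one group on the aldehyde does to the barrier and to the transition state of its addition to a dimethoxy diene. The reaction as drawn for the difluoromethyl member is `CO[C:2](=[CH2:5])[C:7](OC)=[CH2:6].FC(F)C[CH:8]=[O:9]>>CO[C:2]1=[C:7](OC)[CH2:6][O:9][C@H:8](CC(F)F)[CH2:5]1`. A methoxy group sits on C2 and another on C7, with the methylene end C5 on C2 and the methylene end C6 on C7. The bonds C5-C8 and C6-O9 form, and the reacting atoms make a ring of six atoms in an exo transition state. C2-C7 rises to a double bond, and C2-C5, C6-C7 and C8-O9 drop to single bonds.

The fluoro member replaces the aldehyde `[O:9]=[CH:8]CC(F)F` by `[O:9]=[CH:8]CF`. The change sits on the chain at C8, an atom that gains a bond. The carbon bearing fluorine stands directly on C8 in the fluoro member and one methylene away from C8 in the difluoromethyl member.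

The forecaster reasoned that the comparison would come down to how strongly each group pulled electron density from the carbonyl. It expected a more electron-poor carbonyl to give a lower barrier. Inductive pull was thought to fall off steeply with each intervening bond. One fluorine beside C8 should therefore at least equal two fluorines set one saturated carbon further away. The forecaster concluded that the fluoro member would have the lower barrier, and it guessed a figure for the gap.

What follows is electronic energy at ωB97M-V/def2-TZVP on geometries from B3LYP-D3(BJ)/def2-SVP in the gas phase, with each barrier counted from the separated molecules, wherever nothing else is named. The blind forecast that the fluoro member would have the lower barrier holds: the barrier in electronic energy above the separated molecules at ωB97M-V/def2-TZVP//B3LYP-D3(BJ)/def2-SVP in the gas phase for the fluoro member, 26.2 kcal/mol, is lower than that for the difluoromethyl member, 27.5 kcal/mol. In the calculation, the barrier in electronic energy above the separated molecules at ωB97M-V/def2-TZVP//B3LYP-D3(BJ)/def2-SVP in the gas phase of the fluoro member lies 1.3 kcal/mol below that of the difluoromethyl member. For the size of that difference, the blind forecast of 1.2 kcal/mol for the gap by which the fluoro member would lie below the other, both barriers taken in electronic energy above the separated molecules at ωB97M-V/def2-TZVP//B3LYP-D3(BJ)/def2-SVP in the gas phase, came out 0.1 kcal/mol too small, which counts as a hit.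

Next come the transition states of the two members, bond by bond. The bond orders are of Wiberg's kind, in the IAO basis and the charges are IAO charges, at B3LYP-D3(BJ)/def2-SVP. The exchanged group stands next to C8, and the bond to ask about now is the new one at that atom, C5-C8. C5-C8 at the transition state of the difluoromethyl member, 1.82 Å, is longer than that bond at the transition state of the fluoro member, 1.77 Å. The other new bond closes at the oxygen end of the carbonyl. C6-O9 at the transition state of the difluoromethyl member, 2.24 Å, is shorter than that bond at the transition state of the fluoro member, 2.30 Å. Within each member the two bonds can be set against each other. At the transition state of the difluoromethyl member, C6-O9 is less advanced than C5-C8, and at the transition state of the fluoro member, C5-C8 is further along than C6-O9. On the atoms that react, the two members are about the same in the charge on C5, the charge on C6, the charge on C8 and the charge on O9, all at the transition state. Along the path, the transition state is central in both members. At the product end of the step, the reaction energy in electronic energy between the separate, relaxed molecules of the two sides at ωB97M-V/def2-TZVP//B3LYP-D3(BJ)/def2-SVP in the gas phase for the difluoromethyl member, -22.0 kcal/mol, and that for the fluoro member, -21.8 kcal/mol, are about the same. One more pair of barriers belongs here: the barrier in electronic energy above the separated molecules at B3LYP-D3(BJ)/def2-SVP in the gas phase for the difluoromethyl member, 20.6 kcal/mol, and that for the fluoro member, 20.0 kcal/mol, are about the same.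

How does the barrier go with the distances at the transition state?

In this pair the lower barrier in electronic energy above the separated molecules at ωB97M-V/def2-TZVP//B3LYP-D3(BJ)/def2-SVP in the gas phase goes with the longer C6-O9 distance at the transition state.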